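`O=C1CC[N+:8](=[CH2:7])[N-:1]1.C[Se][CH:2]=[CH2:6]>>C[Se][C@@H:2]1[CH2:7][N:8]2CCC(=O)[N:1]2[CH2:6]1`

`O=C1CC[N+:8](=[CH2:7])[N-:1]1.C1CC1[CH:2]=[CH2:6]>>O=C1CC[N:8]2[CH2:7][C@H:2](C3CC3)[CH2:6][N:1]12`

Read from left to right, both reactions drawn here are of one class: each is a 1,3-dipolar cycloaddition of an azomethine imine to an alkene.

The two drawings differ in the group on C2 of the alkene, an atom that gains a bond: the methylseleno member has there a selenium atom that carries a methyl group, and the cyclopropyl member has a ring carbon of the cyclopropyl group. The dipole is the same molecule in both members. Its five-membered ring holds two adjacent nitrogen atoms, two methylene carbons and a carbonyl carbon, and one ring nitrogen carries an exocyclic methylene. By label, C7 is double-bonded to N8, which bears the formal positive charge, while N1, bonded to N8 and to the carbonyl carbon, bears the formal negative charge. In the alkene, C2 is double-bonded to the terminal methylene carbon C6. In both members, two bonds form: C7-C2 and N1-C6. C7-N8 drops to a single bond, and C2-C6 drops to a single bond. Each product carries no formal charges and has two five-membered rings that share the nitrogen-nitrogen bond; its member's group stands on a ring carbon flanked by two methylene carbons.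

Both members' barriers are counted from the separated molecules; gaps of 1.0 kcal/mol or less are left uncalled; electronic energy and the gas phase apply to every barrier here; each structure is the one optimised at B3LYP-D3(BJ)/def2-SVP, whatever the level of its energy.

At B3LYP/def2-SVP, the methylseleno member has a barrier of 14.2 kcal/mol and the cyclopropyl member one of 16.6 kcal/mol; the methylseleno member's is the lower by 2.4 kcal/mol.

The methylseleno member's barrier stands at 5.2 kcal/mol and the cyclopropyl member's at 7.7 kcal/mol at B3LYP-D3(BJ)/def2-SVP; the gap is 2.5 kcal/mol, and the lower barrier is the methylseleno member's.

Between B3LYP/def2-SVP and B3LYP-D3(BJ)/def2-SVP the two barriers move by -9.0 kcal/mol (the methylseleno member) and -8.9 kcal/mol (the cyclopropyl member): the gap (the cyclopropyl member's barrier less the methylseleno member's) goes from +2.4 kcal/mol to +2.5 kcal/mol and so moves by 0.1 kcal/mol.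

For the 66 pairs counted in this class, which 96 reactions make up, barriers move by 9.3 kcal/mol in the median, gaps by 0.7 kcal/mol, each taken without its sign; in eight of ten pairs the gap moves by 1.3 kcal/mol at most; among the 42 pairs with a called gap at B3LYP/def2-SVP the order is the same at B3LYP-D3(BJ)/def2-SVP for 34, the other way round for none and too close to call for 8; the count takes in this pair too.

Where a further pair of the class comes in, the gap at B3LYP/def2-SVP stands for the gap at B3LYP-D3(BJ)/def2-SVP, give or take 1.3 kcal/mol in eight cases of ten; a single barrier is another matter: its median move, 9.3 kcal/mol, is at least twice the gap's, 0.7 kcal/mol; these numbers leave aside how near either level comes to the truth.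

With 0.1 kcal/mol, the move of this pair's gap lies within the allowance of 1.3 kcal/mol; the order of the two holds, with the methylseleno member the lower at B3LYP/def2-SVP as at B3LYP-D3(BJ)/def2-SVP.

How often such an estimate holds was counted on some computed cases of the class; for further cases it may hold less often.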